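A: The first thought on seeing `C/[N:8]=[CH:6]/[C:3](C(F)F)=[CH:5]\[O:9][SiH:1](C)C>>C[N:8](/[CH:6]=[C:3](/C(F)F)[CH:5]=[O:9])[SiH:1](C)C` went to Si1 on O9.

B: What is the step, in plain terms?

A: The step drawn here, read from left to right, is a 1,5-shift of a silyl group from oxygen to nitrogen.

B: Walk me along the chain as drawn.

A: In the reactant, O9 carries Si1 and is joined by a single bond to C5. C5 is double-bonded to C3, and C3 bears the difluoromethyl group. C3 is joined by a single bond to C6, and C6 is double-bonded to N8, which bears a methyl group. Si1 bears two methyl groups and a hydrogen. In the product, Si1 sits on N8 and C5 carries a carbonyl oxygen.

B: Which bonds have to change?

A: N8-Si1 forms and O9-Si1 breaks. C5-O9 rises to a double bond, and so does C6-C3. C3-C5 drops to a single bond, and so does N8-C6.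

B: What height did the forecaster reason toward?

A: The forecaster reasoned that silicon would accept an extra neighbour at the saddle point. That should make this shift cheaper than a shift on carbon. The forecaster argued that an oxygen-silicon bond would be traded for a weaker nitrogen-silicon bond. A real cost should remain because the chain would also have to reorganize its pi system. The methyl group on N8 should make nitrogen a reasonable donor toward silicon.

B: And the look of the transition state?

A: The forecaster pictured silicon bound to both oxygen and nitrogen. The forecaster reasoned that the breaking bond was the stronger one, so the transition state should not come early. It expected both bonds to be stretched to similar lengths, with the breaking bond the shorter of the two. The forecaster concluded that the transition state would stand roughly midway.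

B: Then on to the calculation. What is the convention for its energies?

A: Fix that at the outset: barriers are counted from the reactant at its lowest located minimum; unless something else is named they are given in electronic energy, in the gas phase, at ωB97M-V/def2-TZVP//B3LYP-D3(BJ)/def2-SVP.

B: How do the two ends of the step compare?

A: Between them the calculation places a reaction energy in electronic energy between the separate, relaxed molecules of the two sides at ωB97M-V/def2-TZVP//B3LYP-D3(BJ)/def2-SVP in the gas phase that comes to 0.8 kcal/mol.

B: How high is the climb between them?

A: The computed path has a 4.2 kcal/mol barrier in electronic energy above the reactant at its lowest located minimum at ωB97M-V/def2-TZVP//B3LYP-D3(BJ)/def2-SVP in the gas phase. The blind forecast of 26.0 kcal/mol for the barrier in electronic energy above the reactant at its lowest located minimum at ωB97M-V/def2-TZVP//B3LYP-D3(BJ)/def2-SVP in the gas phase lies 21.8 kcal/mol over the calculated value.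

B: Where does Si1 stand at the saddle point? Start from oxygen.

A: The path opens with O9-Si1 measuring 1.72 Å at the reactant end of the path, and the optimised structure has O9-Si1 measuring 1.87 Å at the transition state. The forecast of 1.98 Å for O9-Si1 is 0.11 Å longer than the calculated value and counts as a hit.

B: And on the nitrogen side?

A: The path closes with N8-Si1 measuring 1.85 Å at the product end of the path, and the saddle point has N8-Si1 measuring 2.06 Å at the transition state. The forecast of 2.10 Å for N8-Si1 is 0.04 Å longer than the calculated value and counts as a hit.

B: What about the charges on the three atoms of the shift?

A: One definition is needed here: bond orders are Wiberg bond orders in the IAO basis and charges are IAO charges, at B3LYP-D3(BJ)/def2-SVP. On silicon the calculation places 1.14 e on Si1 at the reactant end of the path and 1.09 e on Si1 at the transition state. Oxygen shows -0.52 e on O9 at the reactant end of the path and -0.48 e on O9 at the transition state. Nitrogen shows -0.27 e on N8 at the reactant end of the path and -0.25 e on N8 at the transition state.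

B: How far have the bonds come?

A: Along the chain stand a C6-C3 bond order of 1.21 and a C5-O9 bond order of 1.35. Beside them stand an N8-C6 bond order of 1.65 and a C3-C5 bond order of 1.46. Around silicon the saddle point has an N8-Si1 bond order of 0.47 and an O9-Si1 bond order of 0.49.

B: As progress?

A: N8-Si1 stands at 60% of its change in bond order, and O9-Si1 stands at 35% of its change in bond order. The two forming and breaking bonds have made 47% of their change in bond order on average. The computed structure has a synchronicity of 0.74 at the transition state. At the transition state, O9-Si1 is less advanced than N8-Si1.

B: So what is the character of this saddle point?

A: The blind forecast that the transition state would be central holds: this is a central transition state.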